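`C[C:2]#[N+:8][CH2-:6].CS[C:1]#[CH:5]>>CS[C:1]1=[CH:5][C:2](C)=[N:8][CH2:6]1`

`C[C:2]#[N+:8][CH2-:6].c1csc([C:1]#[CH:5])c1>>C[C:2]1=[N:8][CH2:6][C:1](c2cccs2)=[CH:5]1`

The two reactions drawn here belong to one class: read from left to right, each is a 1,3-dipolar cycloaddition of a nitrile ylide to an alkyne.

The methylthio member and the 2-thienyl member use the same nitrile ylide. In it, C2 carries a methyl group and is triple-bonded to N8, which bears the positive charge, and N8 is bonded to C6, a methylene end that bears the negative charge. Each alkyne has its triple bond between C1 and C5, with a hydrogen on C5. Two bonds form in both reactions, C2-C5 and C6-C1, and no bond breaks as drawn. C1-C5 is a double bond in the product, and the ylide's carbon-nitrogen triple bond is a double bond there too.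

The one group that changes sits on C1, an atom that gains a bond. In the methylthio member, a sulfur bearing a methyl group is bound directly to C1. In the 2-thienyl member, C1 is bound to a ring carbon next to the sulfur of a thiophene ring. That ring has five atoms, four carbons and one sulfur.

Each product is a five-membered ring holding one nitrogen. In it, the methyl group stands on C2, the changed group stands on C1, and C6 is a methylene between N8 and C1.

At 1.0 kcal/mol or less a gap counts as too close to call; each structure is the one optimised at B3LYP-D3(BJ)/def2-SVP, whatever the level of its energy; the zero of both barriers is the separated molecules; electronic energy and the gas phase apply to every barrier here.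

At M06-2X/def2-TZVP, the methylthio member has a barrier of 4.9 kcal/mol and the 2-thienyl member one of 8.3 kcal/mol; the methylthio member's is the lower by 3.4 kcal/mol.

The methylthio member comes to a barrier of 4.8 kcal/mol at ωB97M-V/def2-TZVP, the 2-thienyl member to one of 8.2 kcal/mol: the methylthio member has the lower barrier, by 3.4 kcal/mol.

The barriers move by -0.1 kcal/mol for the methylthio member and by -0.1 kcal/mol for the 2-thienyl member between M06-2X/def2-TZVP and ωB97M-V/def2-TZVP; the gap, the 2-thienyl member's barrier less the methylthio member's, stays at +3.4 kcal/mol: unchanged to the tenth.

For the 327 pairs counted in this class, which 302 reactions make up, by size, the median move is 0.4 kcal/mol for a barrier and 0.2 kcal/mol for a gap, and eight gaps of ten move by 0.3 kcal/mol or less; taken over the 203 pairs whose gap is called at M06-2X/def2-TZVP: the same order at ωB97M-V/def2-TZVP in 195, the other order in none, too close to call in 8; the class's count takes in this pair too.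

As for a further pair of this class, the estimate of the gap at ωB97M-V/def2-TZVP is the gap at M06-2X/def2-TZVP, to within 0.3 kcal/mol in eight cases of ten; the barriers themselves move at least twice as far: 0.4 kcal/mol in the median against 0.2 kcal/mol; how true either level is lies outside these numbers.

This pair's gap moves by 0.0 kcal/mol, within the allowance of 0.3 kcal/mol; the methylthio member has the lower barrier at M06-2X/def2-TZVP and at ωB97M-V/def2-TZVP alike: the order holds.

How often such an estimate holds was counted on some computed cases of the class; for further cases it may hold less often.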